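`[CoH:1]<-1(<-[C-]#[O+])(<-[C-:6]#[O+])(<-[CH2:3]=[CH:4]1CSC1=CC(=O)C(=CC1=O)N[C@H]1CC[C@@H](CC1)O)<-[P:2](C)(C)C`

Next to the cobalt sit the hydride H1 and the alkene C3-C4, whose C4 carries a methylene and sulfur link to an aminoquinone ring with a hydroxycyclohexyl group: `[CoH:1]<-1(<-[C-]#[O+])(<-[C-:6]#[O+])(<-[CH2:3]=[CH:4]1CSC1=CC(=O)C(=CC1=O)N[C@H]1CC[C@@H](CC1)O)<-[P:2](C)(C)C>>[Co:1](<-[C-:6]#[O+])(<-[C-]#[O+])(<-[P:2](C)(C)C)[C@H:4](CSC1C(C=C(C(=O)C=1)N[C@H]1CC[C@@H](CC1)O)=O)[CH3:3]`. The step is a hydride shift from cobalt to the end carbon of a bound alkene. In the starting complex Co1 holds trimethylphosphine and two carbon monoxide ligands.

The forecaster had the drawing, the kind of step, the method and a note on the starting form, and no number. The forecaster judged that the alkene had to turn about its hold on the metal before H1 could reach C3, at a cost in back-donation from the electron-rich metal. It reasoned that H1 also had to bend towards C3, and it expected the shift itself to be easy for a first-row hydride, with little reorganisation. It judged that the metal kept contact with H1 at the saddle point, in a tight agostic-like arrangement, with the bond from Co1 to H1 stretched only a little and H1 still far from C3. It reasoned that the turn and the shift together gave a moderate barrier. It expected the end to lose the alkene's donation and to crowd C4 with the sulfur-bearing arm, while the new carbon-hydrogen and metal-carbon bonds paid back much of that cost. It judged that a hydrogen on C3 leaning in, or a weak contact with sulfur, recovered a part of the rest, which left the step slightly uphill with a saddle point neither early nor late.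

Now the calculation. Behind both geometries and energies stands a neural network potential, OrbMol v2; OrbMol v2 aims to copy ωB97M-V/def2-TZVPD, and a small network taught at that level on like steps corrected energies and geometries alike. All three points were calculated with paired spins, as a singlet. The bond story first: C3-H1 forms while Co1-H1 and Co1-C3 turn into an agostic contact. At the end H1 and C3 are held by Co1 in an agostic contact that is not drawn. At the start the alkene lies across the line from Co1 to H1, so its turn is part of the climb. On Co1, P2 starts opposite H1, and at the end it stands beside H1. How far has H1 travelled at the saddle point? At the saddle point C3-H1 is 1.63 Å, at the end 1.16 Å, and for C3-H1 at the transition state the forecast came to 1.70 Å, 0.07 Å too long. What about the metal's grip on H1? Co1-H1 moves from 1.46 Å at the start to 1.49 Å in the transition structure and to 1.75 Å at the end, and for Co1-H1 in the transition structure the guess stood at 1.50 Å, 0.01 Å too long. On the carbon side, at the start Co1-C3 is 2.05 Å, at the transition state 2.10 Å, at the end 2.21 Å. C4-C3 goes from 1.40 Å at the start to 1.41 Å in the transition structure and to 1.50 Å at the end, and Co1-C4 moves from 2.06 Å at the transition state to 1.96 Å at the end. Angles to jot down: at the transition state the angle C4-Co1-H1 comes to 88°, and at the saddle point the angle Co1-H1-C3 comes to 84°. The carbonyl at C6 stays in the picture too: Co1-C6 runs from 1.77 Å at the start to 1.79 Å at the saddle and to 1.75 Å at the end.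

Barriers count from the first minimum, in gas-phase electronic energy. The step carries a 10.6 kcal/mol barrier. One starting conformer underlies the barrier. Scoring the forecast here, the guess for the barrier, 12.0 kcal/mol, lay 1.4 kcal/mol too high. Then the energy of the end: the end lies 2.4 kcal/mol above the start, and on end minus start the forecaster gave 3.0 kcal/mol, which is 0.6 kcal/mol too high. The profile also holds a return barrier of 8.2 kcal/mol. Note for later: zero-point energy is missing from the electronic energies, while a hydrogen moves in this step. Gaps to remember: forms with the ligands rearranged were not computed, and no other reactive group of the molecule was examined. The other steps of the cycle were not computed. The drawing fixed which carbon ends on cobalt, and the calculation did not choose it.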